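I start with the drawing. The reactant `O=[C:4]1[CH2:2][C:9](c2cc(F)cc(F)c2)=[C:7](C(F)(F)F)[CH2:8][O:5]1` is a six-membered lactone ring, and `N#CC[C:9]1=[C:7](C(F)(F)F)[CH2:8][O:5][C:4](=O)[CH2:2]1` is the reactant of the other member. C9 and C7 share the ring double bond. C7 carries a trifluoromethyl group in both members. C9 carries the group I vary: 3,5-difluorophenyl in one member, cyanomethyl in the other.

Now the bonds. C2-C4 breaks and C8-O5 breaks. C4 and O5 leave with the carbonyl oxygen as carbon dioxide. C2-C9 rises to a double bond, C7-C8 rises to a double bond, C4-O5 rises to a double bond, and C9-C7 drops to a single bond. The four carbons C2, C9, C7 and C8 remain as a diene. I commit to this reading: the change sits directly on a reacting atom. C9 is bonded to C2, one end of the breaking C2-C4.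

Before any number, I take up a forecaster's view of these structures. The forecaster reasoned that positive charge would build over C8, C7 and C9 during the ring opening. It reasoned that the aryl ring on C9 should share that charge through its pi system. The forecaster thought the cyanomethyl group would pull electrons from that same region and offer no conjugation. The forecaster expected the 3,5-difluorophenyl member to have the lower barrier, and it guessed a gap of definite size as well.

Barriers are counted from the reactant at its lowest located minimum; unless something else is named they are given in electronic energy, in the gas phase, at ωB97M-V/def2-TZVP//B3LYP-D3(BJ)/def2-SVP. First the two barriers. The blind forecast that the 3,5-difluorophenyl member would have the lower barrier holds: the barrier in electronic energy above the reactant at its lowest located minimum at ωB97M-V/def2-TZVP//B3LYP-D3(BJ)/def2-SVP in the gas phase for the 3,5-difluorophenyl member, 44.3 kcal/mol, is lower than that for the cyanomethyl member, 45.6 kcal/mol. The calculation sets them side by side: the barrier in electronic energy above the reactant at its lowest located minimum at ωB97M-V/def2-TZVP//B3LYP-D3(BJ)/def2-SVP in the gas phase of the 3,5-difluorophenyl member lies 1.3 kcal/mol below that of the cyanomethyl member. As for the size of the gap, the blind forecast of 2.0 kcal/mol for the gap by which the 3,5-difluorophenyl member would lie below the other, both barriers taken in electronic energy above the reactant at its lowest located minimum at ωB97M-V/def2-TZVP//B3LYP-D3(BJ)/def2-SVP in the gas phase, came out 0.7 kcal/mol too large, which counts as a hit.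

I turn to the two transition states. Charges are IAO charges and bond orders are Wiberg bond orders in the IAO basis, at B3LYP-D3(BJ)/def2-SVP. I take C2-C4 next, the breaking bond at the atom bonded to C9. C2-C4 stands at 37% of its change in bond order at the transition state of the 3,5-difluorophenyl member. C2-C4 stands at 42% of its change in bond order at the transition state of the cyanomethyl member.

Then the other breaking bond, C8-O5, at the far end of the ring from C2. I set it beside C2-C4, member by member. C8-O5 is further along than C2-C4 at the transition state of the 3,5-difluorophenyl member. At the transition state of the cyanomethyl member, C8-O5 is further along than C2-C4.

Now I look across both members at that bond and at the reacting atoms. The two members are about the same in the share of its change in bond order that C8-O5 has made, the charge on C2, the charge on C8, the charge on O5 and the charge on C4, all at the transition state. On the position along the path, the transition state is central in both members.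

The step ends with carbon dioxide and the diene apart. At that end, the reaction energy in electronic energy between the separate, relaxed molecules of the two sides at ωB97M-V/def2-TZVP//B3LYP-D3(BJ)/def2-SVP in the gas phase for the cyanomethyl member, 0.3 kcal/mol, and that for the 3,5-difluorophenyl member, 0.6 kcal/mol, are about the same.

One last comparison of the two barriers remains. The barrier in electronic energy above the reactant at its lowest located minimum at B3LYP-D3(BJ)/def2-SVP in the gas phase for the 3,5-difluorophenyl member, 38.5 kcal/mol, is lower than that for the cyanomethyl member, 40.3 kcal/mol.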